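If I keep the saddle point of this step and change only the level of theory, how much does the barrier change?

Let us begin with the drawing: `C/[CH:2]=[N+:5](/C)[O-:7].C[C:4](C)=[CH:8]OC(F)(F)F>>C[C@@H:2]1[N:5](C)[O:7][C:4](C)(C)[C@@H:8]1OC(F)(F)F`. On the left, C2 carries a methyl group and a hydrogen. N5 bears the formal positive charge, carries a second methyl group and is bonded to O7, which bears the formal negative charge. In the alkene, C4 carries two methyl groups, and C8 carries a hydrogen and the trifluoromethoxy group. As drawn, from left to right, this step is a 1,3-dipolar cycloaddition of a nitrone to an alkene. Two bonds form, C2-C8 and O7-C4. C2-N5 drops to a single bond, and C8-C4 drops to a single bond. At the saddle point the reacting atoms form a ring of five atoms, and its shape is exo, with the trifluoromethoxy group as the reference group.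

Your question concerns numbers, and these need fixed structures. The saddle point and the minima on both sides were optimised at B3LYP-D3(BJ)/def2-SVP, and every other level is a single point on those structures. That leaves three things open. How high is the barrier at each level? What reaction energy does each level give? How far does each barrier stand from the one belonging to the level that produced the structures?

To fix the terms, here the level is B3LYP-D3(BJ)/def2-SVP in the gas phase, energies are told in electronic energy and a barrier is measured from the separated molecules, save where something else is named. Start with the optimised saddle point itself: the step has a barrier of 11.6 kcal/mol in electronic energy above the separated molecules at B3LYP-D3(BJ)/def2-SVP in the gas phase. The first single point yields a barrier of 22.4 kcal/mol in electronic energy above the separated molecules at B3LYP/6-31G(d)//B3LYP-D3(BJ)/def2-SVP in the gas phase. A further single point assigns the step a barrier of 18.6 kcal/mol in electronic energy above the separated molecules at B3LYP-D3(BJ)/def2-TZVP//B3LYP-D3(BJ)/def2-SVP in the gas phase. The next one in the series yields a barrier of 19.2 kcal/mol in electronic energy above the separated molecules at M06-2X/def2-TZVP//B3LYP-D3(BJ)/def2-SVP in the gas phase. Then comes a barrier of 17.7 kcal/mol in electronic energy above the separated molecules at ωB97M-V/def2-TZVP//B3LYP-D3(BJ)/def2-SVP in the gas phase. The series closes with a barrier of 14.2 kcal/mol in electronic energy above the separated molecules at ωB97X-D/def2-SVP//B3LYP-D3(BJ)/def2-SVP in the gas phase.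

Now the reaction energies, taken in the same order of levels. The optimised minima give a reaction energy that comes to -31.2 kcal/mol in electronic energy between the separate, relaxed molecules of the two sides at B3LYP-D3(BJ)/def2-SVP in the gas phase. The first single point yields a reaction energy that comes to -23.8 kcal/mol in electronic energy between the separate, relaxed molecules of the two sides at B3LYP/6-31G(d)//B3LYP-D3(BJ)/def2-SVP in the gas phase. The step then has a reaction energy that comes to -22.6 kcal/mol in electronic energy between the separate, relaxed molecules of the two sides at B3LYP-D3(BJ)/def2-TZVP//B3LYP-D3(BJ)/def2-SVP in the gas phase. Next comes a reaction energy that comes to -32.6 kcal/mol in electronic energy between the separate, relaxed molecules of the two sides at M06-2X/def2-TZVP//B3LYP-D3(BJ)/def2-SVP in the gas phase. The series continues with a reaction energy that comes to -35.3 kcal/mol in electronic energy between the separate, relaxed molecules of the two sides at ωB97M-V/def2-TZVP//B3LYP-D3(BJ)/def2-SVP in the gas phase. It closes with a reaction energy that comes to -37.7 kcal/mol in electronic energy between the separate, relaxed molecules of the two sides at ωB97X-D/def2-SVP//B3LYP-D3(BJ)/def2-SVP in the gas phase.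

That brings us back to what you asked: how far does each single point stand from the barrier of the optimised saddle point? Take the levels once more in the same order. To begin with, in electronic energy in the gas phase, the change from B3LYP-D3(BJ)/def2-SVP to B3LYP/6-31G(d)//B3LYP-D3(BJ)/def2-SVP raises the barrier, counted from the separated molecules, by 10.8 kcal/mol. For the second single point, in electronic energy in the gas phase, the change from B3LYP-D3(BJ)/def2-SVP to B3LYP-D3(BJ)/def2-TZVP//B3LYP-D3(BJ)/def2-SVP raises the barrier, counted from the separated molecules, by 7.0 kcal/mol. For the third, in electronic energy in the gas phase, the change from B3LYP-D3(BJ)/def2-SVP to M06-2X/def2-TZVP//B3LYP-D3(BJ)/def2-SVP raises the barrier, counted from the separated molecules, by 7.6 kcal/mol. For the fourth, in electronic energy in the gas phase, the change from B3LYP-D3(BJ)/def2-SVP to ωB97M-V/def2-TZVP//B3LYP-D3(BJ)/def2-SVP raises the barrier, counted from the separated molecules, by 6.1 kcal/mol. And for the fifth, in electronic energy in the gas phase, the change from B3LYP-D3(BJ)/def2-SVP to ωB97X-D/def2-SVP//B3LYP-D3(BJ)/def2-SVP raises the barrier, counted from the separated molecules, by 2.6 kcal/mol.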